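Start with the drawing. In `COc1cccc(-c2cc[n:7][c:5]([N:6]=[N+:1]=[N-:4])c2)c1` the reacting atoms sit at one edge of a pyridine ring. N7 is the ring nitrogen and carries no substituent. C5 is the ring carbon next to it, and C5 bears the azide, a chain of three nitrogens: N6 on the ring carbon, N1 in the middle, N4 at the free end. As drawn, N6 has a single bond to C5 and a double bond to N1. N1 carries the formal plus charge, and N4, double-bonded to N1, carries the formal minus charge. The other ring neighbour of N7 is a carbon with a hydrogen, and so is the other ring neighbour of C5.

The one further substituent is an aryl group, a phenyl ring with a methoxy group on it. It stands on the pyridine carbon opposite N7, and one ring carbon with its hydrogen separates that position from C5. The methoxy group is meta to the link between the two rings.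

What happens is a ring closure within one molecule. The free end of the azide bonds to the ring nitrogen: N7-N4 forms. C5-N6 gains double-bond character. N1 and N4 stay bonded to each other, and both end up in the new ring.

The product is `COc1cccc(-c2cc[n:7]3[c:5](c2)[n:6][n:1][n:4]3)c1`. Its new five-membered ring holds four nitrogens and one carbon, and the formal charges of the azide are gone from the drawing. The two rings share N7 and C5, and N7 is now bonded to C5, N4 and its old ring carbon. The methoxyphenyl group stays on the pyridine carbon opposite N7. No atom is gained or lost.

As drawn, this reaction is an azide-tetrazole ring closure; a card of that class is counted over 57 such reactions that we have computed ourselves, each with a path that joins its two ends; all of them start from a 2-azidopyridine with a group at position 4. A barrier counts from the minimum at the reactant end of the path; all energies are electronic, at ωB97M-V/def2-TZVP//B3LYP-D3(BJ)/def2-SVP in the gas phase. Eight of ten barriers of the card lie between 19.7 kcal/mol and 20.4 kcal/mol; the median is 20.1 kcal/mol. Tried on its own members, each left out in turn, the median of the others misses the calculated barrier by 0.2 kcal/mol on the mean; 100% of these estimates lie within two kcal/mol. Made without this reaction, the estimate is 20.1 kcal/mol. Calculated, the barrier is 20.0 kcal/mol. Against the card's middle eight tenths this barrier lies inside the span. The estimate came out 0.1 kcal/mol too high, a miss about as large as the card's mean error of 0.2 kcal/mol. At the saddle point, N7-N4: between 1.97 Å and 1.99 Å in eight of ten of the card's reactions, 1.98 Å by the card's estimate, 1.98 Å in the calculation. Judged by how far the bond changes have come, the transition state is early.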